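In the rearrangement `C[Si:5](C)(C)[C@@H:8]1[CH:2]=[CH:6][CH:4]=[C:1]1c1ccco1>>C[Si:5](C)(C)[C@:1]1(c2ccco2)[CH:8]=[CH:2][CH:6]=[CH:4]1`, one bond has to be made and one broken: Si5-C1 forms and Si5-C8 breaks. Both belong to the same silicon atom, Si5, which carries three methyl groups on each side of the arrow. The ring of the reactant is a five-membered carbocycle. C8 is its saturated member and bears Si5 and one hydrogen, while C1 is a doubly bonded member and bears the furyl group, attached through the furan carbon next to the furan oxygen. C1 and C8 are direct neighbours, and a single bond joins them on both sides of the arrow, so silicon passes to the adjacent ring atom. Reading around the ring from C8 gives C2, C6, C4 and C1, with double bonds between C2 and C6 and between C4 and C1. This pattern cannot survive the transfer. C1, with Si5, the furyl group and two ring neighbours, has four single bonds and no room for a double bond, so C1-C4 drops to a single bond. C8 now has one hydrogen and two ring neighbours and needs a double bond, so C8-C2 rises to a double bond. C2 can keep only one double bond, so C6-C2 drops to a single bond. That leaves C6 and C4 to share the remaining double bond, and C4-C6 rises to a double bond. The diene of the reactant runs through C1, C4, C6 and C2; the diene of the product runs through C8, C2, C6 and C4. The roles of C1 and C8 are exchanged: C1 is now the saturated ring member, bearing Si5 and the furyl group, and C8 is a doubly bonded member bearing one hydrogen. No carbon-hydrogen bond changes, and the furyl and methyl groups keep all their bonds. What remains to be asked is how high the barrier to this transfer is. Each number in a solvent rests on single points at the gas-phase geometries, in electronic energy at B3LYP-D3(BJ)/def2-SVP, and is set against the gas phase; the barrier is counted from the minimum at the reactant end of the path; up to 0.5 kcal/mol counts as about the same. For the passage of silicon from C8 to C1, the calculation finds a barrier of 17.4 kcal/mol in the gas phase. For acetonitrile, the conductor-like model lowers the barrier by 0.1 kcal/mol; SMD leaves it unchanged to the tenth of a kcal/mol: both count as about the same as in the gas phase. For toluene, the conductor-like model leaves the barrier unchanged to the tenth of a kcal/mol; SMD raises it by 0.2 kcal/mol: both count as about the same as in the gas phase. In the conductor-like model the barrier comes out about the same in acetonitrile and in toluene: 0.1 kcal/mol apart. Charges are IAO charges. The labelled atoms are the silicon atom Si5 and the ring carbons C1, C2, C4, C6 and C8, and at them Si5-C1 forms, Si5-C8 breaks, C8-C2 rises to a double bond, C4-C6 rises to a double bond, C1-C4 drops to a single bond and C6-C2 drops to a single bond. Signs aside, the labelled atoms bear about as much charge at the transition state as at the reactant end of the path. In every 100 steps computed alike whose labelled atoms bear about as much charge, signs aside, at the transition state, acetonitrile in the conductor-like model lowers the barrier in 51, raises it in 16 and leaves it about the same in 33: this step belongs to the 33 with about the same barrier; in SMD acetonitrile leaves this step's barrier about the same.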